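A: Take the step as drawn: `[H]/N=[C:7](C)/[N+:1](=[CH:6]\C)[C-:9](C)C>>[H]/N=[C:7](\C)[C:9](C)(C)/[N:1]=[CH:6]/C`. C9 carries two methyl groups and the formal negative charge. Its neighbour N1 carries the formal positive charge and holds two further carbons: C6, with one hydrogen and a methyl group, and C7, with a methyl group and, by a double bond, a nitrogen that bears one hydrogen.

B: And on the product side?

A: C7 stands on C9, N1 holds C6 and C9, and both formal charges are gone. The C9-C7 bond forms and the C7-N1 bond breaks, so C7 passes from N1 to C9.

B: What does the saddle point look like?

A: At the saddle point, three of the four labelled atoms form a ring, and a bond that changes only in its computed order, N1-C6, lies outside it. That saddle point and the minima on both sides were optimised at B3LYP-D3(BJ)/def2-SVP, and every other level here is a single point on those geometries.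

B: Then two questions stay open. How high is the barrier at the geometry's own level, and how far does that number differ from level to level?

A: Start with the geometry's own level. The level is B3LYP-D3(BJ)/def2-SVP in the gas phase and the energies are given in electronic energy, unless something else is named; a barrier is counted from the minimum at the reactant end of the path. The calculation has a 23.6 kcal/mol barrier in electronic energy above the minimum at the reactant end of the path at B3LYP-D3(BJ)/def2-SVP in the gas phase. For the whole step it has a reaction energy of -36.9 kcal/mol in electronic energy between the minima at the two ends of the path at B3LYP-D3(BJ)/def2-SVP in the gas phase.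

B: Keep the basis set and change the level. What comes out?

A: On those geometries, this level gives a 23.0 kcal/mol barrier in electronic energy above the minimum at the reactant end of the path at B3LYP/def2-SVP//B3LYP-D3(BJ)/def2-SVP in the gas phase. Beside it stands a reaction energy of -37.4 kcal/mol in electronic energy between the minima at the two ends of the path at B3LYP/def2-SVP//B3LYP-D3(BJ)/def2-SVP in the gas phase. Going from B3LYP-D3(BJ)/def2-SVP to B3LYP/def2-SVP//B3LYP-D3(BJ)/def2-SVP, in electronic energy in the gas phase, moves the barrier, counted from the minimum at the reactant end of the path, by 0.5 kcal/mol, which counts as about the same.

B: And the two levels with the other basis set?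

A: One at a time. On the same geometries, the first of them gives a 21.8 kcal/mol barrier in electronic energy above the minimum at the reactant end of the path at M06-2X/def2-TZVP//B3LYP-D3(BJ)/def2-SVP in the gas phase. It also carries a reaction energy of -42.1 kcal/mol in electronic energy between the minima at the two ends of the path at M06-2X/def2-TZVP//B3LYP-D3(BJ)/def2-SVP in the gas phase. Going from B3LYP-D3(BJ)/def2-SVP to M06-2X/def2-TZVP//B3LYP-D3(BJ)/def2-SVP, in electronic energy in the gas phase, lowers the barrier, counted from the minimum at the reactant end of the path, by 1.8 kcal/mol.

B: And the remaining one?

A: On the same geometries again, that level gives a 21.9 kcal/mol barrier in electronic energy above the minimum at the reactant end of the path at ωB97M-V/def2-TZVP//B3LYP-D3(BJ)/def2-SVP in the gas phase. It also carries a reaction energy of -45.0 kcal/mol in electronic energy between the minima at the two ends of the path at ωB97M-V/def2-TZVP//B3LYP-D3(BJ)/def2-SVP in the gas phase. Going from B3LYP-D3(BJ)/def2-SVP to ωB97M-V/def2-TZVP//B3LYP-D3(BJ)/def2-SVP, in electronic energy in the gas phase, lowers the barrier, counted from the minimum at the reactant end of the path, by 1.6 kcal/mol.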